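Two bonds have to be made and one broken in `C[N:3]=[C:5]=O.C#[C:6][C:7](C)=O>>C#[C:6][C:5](=O)[N:3](C)[C:7](C)=O`: C5-C6 forms, N3-C7 forms, C7-C6 breaks, and N3-C5 drops to a single bond. Read it as you would any scheme. The ketone carbon C7 starts on the alkyne carbon C6 and ends on the nitrogen N3, while the isocyanate carbon C5 ends up on C6 as a carbonyl carbon. The methyl group on N3 and the carbon-carbon triple bond come through untouched. All four changes belong to the same step, and at its saddle point the reacting atoms N3, C5, C6 and C7 form a ring of four atoms.

That saddle point and the minima on both sides were optimised at B3LYP-D3(BJ)/def2-SVP, and the energies at B3LYP/def2-SVP and M06-2X/def2-TZVP are single points on those geometries. When I read a barrier in a paper, I want to know which level it belongs to. How high is the barrier for this step? And how far does the number differ when the same structures go to another level? Energies are given in electronic energy at B3LYP-D3(BJ)/def2-SVP in the gas phase, unless something else is named, and a barrier is counted from the separated molecules.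

The nearest name comes first. The calculation finds that, set against B3LYP-D3(BJ)/def2-SVP, B3LYP/def2-SVP//B3LYP-D3(BJ)/def2-SVP raises the barrier, counted from the separated molecules, by 5.7 kcal/mol, both in electronic energy in the gas phase. Next is the level with a different functional and a different basis set. Here too the calculation is plain: set against B3LYP-D3(BJ)/def2-SVP, M06-2X/def2-TZVP//B3LYP-D3(BJ)/def2-SVP raises the barrier, counted from the separated molecules, by 5.9 kcal/mol, both in electronic energy in the gas phase.

Now the barriers themselves, in the same order, beginning at the level of the geometry. In the calculation, with the saddle point and the minima on both sides kept as optimised at B3LYP-D3(BJ)/def2-SVP, the barrier in electronic energy above the separated molecules in the gas phase comes to 43.6 kcal/mol at B3LYP-D3(BJ)/def2-SVP, 49.3 kcal/mol at B3LYP/def2-SVP and 49.4 kcal/mol at M06-2X/def2-TZVP.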